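Given `[CH2:9]=[N+:8]=[N-:2].COc1cccc(C[C:3]#[CH:7])c1>>COc1cccc(C[C:3]2=[CH:7][CH2:9][N:8]=[N:2]2)c1`, the forecaster reasoned that C9 would be the nucleophilic end of the diazo unit and that N2 would be the electrophilic end. The step drawn here, read from left to right, is a 1,3-dipolar cycloaddition of a diazo compound to an alkyne. Partner A is `[CH2:9]=[N+:8]=[N-:2]`, which bears N2, N8 and C9, and partner B is `[CH:7]#[C:3]Cc1cccc(OC)c1`, which bears C3 and C7. Reading the drawing, C9-C7 forms and N2-C3 forms, and these two new bonds close a five-membered ring that holds C3, C7, C9, N8 and N2. C9-N8 drops to a single bond. C7-C3 is drawn triple on the left and double on the right. The benzylic methylene stands on C3, the methoxy-bearing ring hangs from that methylene, and C7 is the terminal alkyne carbon.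

The forecaster judged that C7 would be the slightly more electrophilic alkyne carbon and that C3 would be the more electron-rich one, but this is probably mistaken, as an alkyl group usually makes the terminal carbon, here C7, the more electron-rich. The forecaster argued that the two new bonds would be unequal because they join partners of different character. It expected C9-C7 to be the shorter of the two at the transition state and N2-C3 the longer. The forecaster expected both lengths to stay well beyond their final single-bond values and both partners to have only begun to bend, so it concluded that the transition state would be early. On the height of the barrier, the forecaster reasoned that both partners would have to distort and that the alkyne would lose its linear shape. It assumed that bringing two molecules together would add a further penalty in free energy. From this it inferred a barrier of its own.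

Now the saddle point itself, where the reacting atoms form a ring of five atoms. The calculation locates it with a single imaginary frequency of 472i cm-1, and along the path the bonds change in one stage. For the new carbon-carbon contact, the optimised structure has C9-C7 at 2.23 Å at the transition state, and the forecast of 2.22 Å for C9-C7 turned out 0.01 Å too short, which counts as a hit. On the nitrogen side the saddle point shows N2-C3 at 2.38 Å. The forecast of 2.52 Å for N2-C3 turned out 0.14 Å too long, which counts as a hit. For scale, the path ends with C9-C7 at 1.49 Å at the product end of the path and N2-C3 at 1.44 Å.

Lengths are one ruler and bond orders another: bond orders are Wiberg bond orders in the IAO basis and charges are IAO charges, at B3LYP-D3(BJ)/def2-SVP. The new contacts carry a bond order of 0.32 for C9-C7 at the transition state and a bond order of 0.23 for N2-C3. The old framework stands at a bond order of 1.33 for C9-N8, a bond order of 2.57 for C7-C3 and a bond order of 2.30 for N8-N2. C9-C7 has made 31% of its change in bond order, and N2-C3 has made 21% of its change in bond order. The two forming bonds have made 26% of their change in bond order on average. The blind forecast that the transition state would be early holds: this is an early transition state. Across the saddle, C9-C7 makes up 70% of the stretching of the two forming bonds in the imaginary mode, and N2-C3 makes up 30% of the stretching of the two forming bonds in the imaginary mode. Charge moves as well: partner A has given up 0.09 e of charge at the transition state, and partner B has taken up 0.09 e of charge at the transition state.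

Next comes the cost of getting there. Unless the sentence names something else, read every energy as free energy (harmonic, 1 atm) at ωB97M-V/def2-TZVP on geometries from B3LYP-D3(BJ)/def2-SVP in the gas phase and every barrier as measured from the separated molecules. On the orbitals, the gap from the HOMO of partner B to the LUMO of partner A at B3LYP-D3(BJ)/def2-SVP, 4.6 eV, is smaller than the gap from the HOMO of partner A to the LUMO of partner B at B3LYP-D3(BJ)/def2-SVP, 5.9 eV. The bill opens with 16.5 kcal/mol of electronic energy to distort partner A into its transition-state shape at B3LYP-D3(BJ)/def2-SVP in the gas phase. Partner B asks for 8.7 kcal/mol of electronic energy to distort partner B into its transition-state shape at B3LYP-D3(BJ)/def2-SVP in the gas phase. Against these stands an electronic interaction energy of -11.6 kcal/mol between the two distorted partners at the transition state at B3LYP-D3(BJ)/def2-SVP in the gas phase. The step as a whole comes to a reaction energy of -40.1 kcal/mol at ωB97M-V/def2-TZVP//B3LYP-D3(BJ)/def2-SVP in the gas phase, in free energy (harmonic, 1 atm), between the separate, relaxed molecules of the two sides. In electronic energy, the calculation has a barrier of 13.5 kcal/mol at B3LYP-D3(BJ)/def2-SVP in the gas phase, in electronic energy, above the separated molecules. In free energy, it has a barrier of 29.2 kcal/mol at ωB97M-V/def2-TZVP//B3LYP-D3(BJ)/def2-SVP in the gas phase, in free energy (harmonic, 1 atm), above the separated molecules. The blind forecast of 26.5 kcal/mol for the barrier in free energy (harmonic, 1 atm) above the separated molecules at ωB97M-V/def2-TZVP//B3LYP-D3(BJ)/def2-SVP in the gas phase turned out 2.7 kcal/mol too low.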